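Which bonds change, and between which named atoms, in the reaction `CC(=O)[C@:4](C)([CH3:8])[Se@:3](C)=[O:2]>>CC(=O)[C:4](C)=[CH2:8].C[Se:3][OH:2]`? The ring of atoms in which the bonds change exists at the saddle point and has five members: Se3, O2, H8, C8 and C4, each joined to the next and C4 back to Se3. The step drawn here, read from left to right, is a selenoxide syn elimination.

The reactant is a single molecule, `CC(=O)C(C)(C)[Se@](C)=O`, a ketone with selenium on the carbon beside its carbonyl group. C4 carries four single bonds: to the carbonyl carbon of the acetyl group, to an unlabelled methyl group, to the methyl carbon C8 and to Se3. C8 carries three hydrogens, and H8 is one of them. Se3 carries three groups: C4, a methyl group of its own, and O2, drawn with a double bond to selenium. O2 has no other partner. No atom of the acetyl group beyond its link to C4 stands among the reacting atoms.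

The H8-C8 bond breaks and the new H8-O2 bond forms. The C4-Se3 bond breaks in the same step, C8-C4 rises to a double bond, and Se3-O2 drops to a single bond. One product is the enone `[CH2:8]=[C:4](C)C(C)=O`, whose new feature is the double bond between C4 and the methylene end C8; C4 now bears the acetyl group and the methyl group beside it. The other product is the selenenic acid `C[Se:3][OH:2]`, in which Se3 bears its methyl group and O2, and O2 bears the former H8.

Counted from the reactant at its lowest located minimum; in this class one molecule passes through the saddle point; all at B3LYP-D3(BJ)/def2-SVP in the gas phase, the geometries and harmonic frequencies too. The energy that vibrations keep at absolute zero, the zero-point energy, differs between starting point and saddle point: that difference is added. This reaction's barrier: 15.8 kcal/mol in electronic energy, 12.8 kcal/mol with zero-point energy; the correction is -3.0 kcal/mol. 69 reactions of the class are counted: their median correction is -3.6 kcal/mol, and four of five run from -3.9 kcal/mol to -3.3 kcal/mol. Taking 3.6 kcal/mol off the electronic barrier of each of these reactions gave the one with zero-point energy to within 0.3 kcal/mol in at least four cases in five: the margin to keep. 15.8 kcal/mol less 3.6 kcal/mol leaves 12.2 kcal/mol; computed: 12.8 kcal/mol; the gap, 0.6 kcal/mol, lies outside the margin. On the same geometries the more reliable ωB97M-V/def2-TZVP gives this step an electronic barrier of 24.6 kcal/mol.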